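`C/[N:7]=[CH:8]/[CH:4]=[CH:2]\[O:1][C:6](=O)c1ccc(C(F)(F)F)cc1`

We have two bonds to deal with on this board: N7-C6 has to form and O1-C6 has to break, in `C/[N:7]=[CH:8]/[CH:4]=[CH:2]\[O:1][C:6](=O)c1ccc(C(F)(F)F)cc1>>C[N:7](/[CH:8]=[CH:4]\[CH:2]=[O:1])[C:6](=O)c1ccc(C(F)(F)F)cc1`. Let us read the left side along the chain. C6 carries the carbonyl oxygen and the benzene ring with its trifluoromethyl group, and it is bonded to O1. From O1 the chain runs through C2, C4 and C8 to N7, which carries the methyl group. C6 moves from one end of this chain to the other. The chain rearranges in the same step: C8-C4 rises to a double bond, C2-O1 rises to a double bond, N7-C8 drops to a single bond and C4-C2 drops to a single bond.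

The step drawn here, read from left to right, is a 1,5-shift of an acyl group from oxygen to nitrogen.

The saddle point and the minima on both sides are optimised at B3LYP-D3(BJ)/def2-SVP in gas phase, and every other level we meet today is a single point on those structures. So we have three questions. How high is the saddle point above the reactant? Which side of the step lies lower, and by how much? How far apart do the levels put these energies?

First the convention: barriers are counted from the reactant at its lowest located minimum; unless something else is named they are given in electronic energy, in the gas phase, at B3LYP-D3(BJ)/def2-SVP. The calculation gives an 11.8 kcal/mol barrier in electronic energy above the reactant at its lowest located minimum at B3LYP-D3(BJ)/def2-SVP in the gas phase for this step. Reactant and product are set apart by a -6.2 kcal/mol reaction energy in electronic energy between the separate, relaxed molecules of the two sides at B3LYP-D3(BJ)/def2-SVP in the gas phase.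

We begin the tour with the dispersion term, which is what separates B3LYP/def2-SVP from the geometry's own level. Here the step has a 16.4 kcal/mol barrier in electronic energy above the reactant at its lowest located minimum at B3LYP/def2-SVP//B3LYP-D3(BJ)/def2-SVP in the gas phase. Its two sides stand at a -2.3 kcal/mol reaction energy in electronic energy between the separate, relaxed molecules of the two sides at B3LYP/def2-SVP//B3LYP-D3(BJ)/def2-SVP in the gas phase. At B3LYP-D3(BJ)/def2-SVP, in electronic energy, the D3(BJ) dispersion term lowers the barrier, counted from the reactant at its lowest located minimum, by 4.6 kcal/mol.

Now we take another functional on that basis set, PBE0-D3(BJ)/def2-SVP. Beside the earlier entries we write a 10.2 kcal/mol barrier in electronic energy above the reactant at its lowest located minimum at PBE0-D3(BJ)/def2-SVP//B3LYP-D3(BJ)/def2-SVP in the gas phase. For the two sides of the step we note a -6.8 kcal/mol reaction energy in electronic energy between the separate, relaxed molecules of the two sides at PBE0-D3(BJ)/def2-SVP//B3LYP-D3(BJ)/def2-SVP in the gas phase. Set against B3LYP-D3(BJ)/def2-SVP, PBE0-D3(BJ)/def2-SVP//B3LYP-D3(BJ)/def2-SVP lowers the barrier, counted from the reactant at its lowest located minimum, by 1.6 kcal/mol, both in electronic energy in the gas phase.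

M06-2X/6-31G(d) brings another basis set as well as another functional. With it the step shows a 14.3 kcal/mol barrier in electronic energy above the reactant at its lowest located minimum at M06-2X/6-31G(d)//B3LYP-D3(BJ)/def2-SVP in the gas phase. Reactant and product are set apart by a -2.4 kcal/mol reaction energy in electronic energy between the separate, relaxed molecules of the two sides at M06-2X/6-31G(d)//B3LYP-D3(BJ)/def2-SVP in the gas phase. Set against B3LYP-D3(BJ)/def2-SVP, M06-2X/6-31G(d)//B3LYP-D3(BJ)/def2-SVP raises the barrier, counted from the reactant at its lowest located minimum, by 2.5 kcal/mol, both in electronic energy in the gas phase.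

Two levels remain, and they share one basis set. We take ωB97X-D/def2-TZVP and then ωB97M-V/def2-TZVP. The step carries a 14.3 kcal/mol barrier in electronic energy above the reactant at its lowest located minimum at ωB97X-D/def2-TZVP//B3LYP-D3(BJ)/def2-SVP in the gas phase. Its two sides stand at a -5.0 kcal/mol reaction energy in electronic energy between the separate, relaxed molecules of the two sides at ωB97X-D/def2-TZVP//B3LYP-D3(BJ)/def2-SVP in the gas phase. Set against B3LYP-D3(BJ)/def2-SVP, ωB97X-D/def2-TZVP//B3LYP-D3(BJ)/def2-SVP raises the barrier, counted from the reactant at its lowest located minimum, by 2.5 kcal/mol, both in electronic energy in the gas phase.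

On the last line of the board we write a 13.4 kcal/mol barrier in electronic energy above the reactant at its lowest located minimum at ωB97M-V/def2-TZVP//B3LYP-D3(BJ)/def2-SVP in the gas phase. Next to it goes a -3.5 kcal/mol reaction energy in electronic energy between the separate, relaxed molecules of the two sides at ωB97M-V/def2-TZVP//B3LYP-D3(BJ)/def2-SVP in the gas phase. Set against B3LYP-D3(BJ)/def2-SVP, ωB97M-V/def2-TZVP//B3LYP-D3(BJ)/def2-SVP raises the barrier, counted from the reactant at its lowest located minimum, by 1.6 kcal/mol, both in electronic energy in the gas phase.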